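Both starting materials are built on one skeleton. In the amino member, `[H]/N=[C:2](\C)[C:5](=C)/[C:1](N)=[N:4]/N`, the carbon C5 bears a methylene group and two neighbours: the imine carbon C2, which has a methyl group and an imine nitrogen that bears a hydrogen, and the amidine carbon C1, which has an amino group and a double bond to N4. The methyl member, `[H]/N=[C:2](\C)[C:5](=C)/[C:1](N)=[N:4]/C`, has a methyl group on N4 where the amino member has an amino group. That group is the one thing that is changed, and it sits directly on an atom that takes on a new bond.

What has to happen can be read from the drawings. C2-N4 forms and C5-C2 breaks, and the imine carbon moves from carbon to nitrogen. C1-N4 drops to a single bond and C1-C5 rises to a double bond, which leaves an allene that ends in the methylene group, as in `[H]/N=C(\C)N(N)C(N)=C=C`. The reacting atoms close a ring of four atoms at the transition state.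

The forecaster reasoned that N4 must reach for C2 with its lone pair, so that the group on N4 should act directly on the new bond. It reasoned that a methyl group would add only slightly to what that lone pair can give. The forecaster thought that an amino group would push electron density onto N4 and would make it a more willing partner for the migrating carbon. It also expected the amino group to take up less room than methyl in the tight four-centre arrangement. From this the forecaster concluded that the amino compound should get over the top more easily.

Now the energies, for which the level is ωB97M-V/def2-TZVP//B3LYP-D3(BJ)/def2-SVP in the gas phase and the energies are given in electronic energy, unless something else is named; a barrier is counted from the minimum at the reactant end of the path. On the order of the two barriers: the blind forecast that the amino member would have the lower barrier does not hold: the barrier in electronic energy above the minimum at the reactant end of the path at ωB97M-V/def2-TZVP//B3LYP-D3(BJ)/def2-SVP in the gas phase for the methyl member, 56.2 kcal/mol, is lower than that for the amino member, 57.8 kcal/mol. From one member to the other, the barrier in electronic energy above the minimum at the reactant end of the path at ωB97M-V/def2-TZVP//B3LYP-D3(BJ)/def2-SVP in the gas phase of the amino member lies 1.6 kcal/mol above that of the methyl member. On the size of the gap: the blind forecast of 2.0 kcal/mol for the gap by which the amino member would lie below the other, both barriers taken in electronic energy above the minimum at the reactant end of the path at ωB97M-V/def2-TZVP//B3LYP-D3(BJ)/def2-SVP in the gas phase, came out 3.6 kcal/mol too large.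

The changed group stands on N4. The bond to ask about next is C2-N4, and then its counterpart C5-C2. For what comes now, bond orders are Wiberg bond orders in the IAO basis, at B3LYP-D3(BJ)/def2-SVP. The calculation gives that at the transition state of the amino member, C5-C2 is less advanced than C2-N4, and that at the transition state of the methyl member, C2-N4 is further along than C5-C2. Along the path, the transition state is central in both members. Set side by side, the two members are about the same in the C2-N4 distance, the C5-C2 distance, the mean share of their change in bond order that the two forming and breaking bonds have made and the synchronicity, all at the transition state.

That leaves the question of where each step ends. The calculation finds that the reaction energy in electronic energy between the minima at the two ends of the path at ωB97M-V/def2-TZVP//B3LYP-D3(BJ)/def2-SVP in the gas phase for the methyl member, 19.1 kcal/mol, is lower than that for the amino member, 23.8 kcal/mol.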